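A substituted furan closes to a fused bicycle in this step: `C[c:9]1o[c:5](O)[c:6](O)[cH:2]1>>C[C:9]12O[C:5]1(O)[C:6](O)=[CH:2]2`.

The steps of one class all share one pattern of changing bonds between the same elements; in this step a carbon-carbon bond forms, an aromatic carbon-carbon bond becomes a double bond, two aromatic carbon-carbon bonds become single bonds and two aromatic carbon-oxygen bonds become single bonds; the members are steps that start from one molecule, taken from a public data set and computed anew.

The class takes in which changing bonds share an atom and leaves out all else in a structure; in size the members go up to 10 non-hydrogen atoms.

C5-C9 is the one bond that has to be made, and no bond has to break outright; the other changes on the carbon frame are changes of order. The reactant is a five-membered ring of four carbons and one oxygen. C9 carries a methyl group, C5 and C6 each carry a hydroxyl group, and C2 carries a hydrogen. C5 and C9 are the two ring carbons bonded to the ring oxygen, and the new bond joins them directly. C5-C6 drops to a single bond, C9-C2 drops to a single bond, and C6-C2 rises to a double bond. The product has a three-membered ring of two carbons and the oxygen, and it shares one carbon-carbon bond with a four-membered ring of four carbons that holds the sole double bond. Across the shared bond, C5 bears a hydroxyl group and C9 a methyl group, and the double bond runs between C6, with its hydroxyl group, and C2, with its hydrogen.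

In this class one molecule passes through the saddle point; level, geometries and harmonic frequencies: B3LYP-D3(BJ)/def2-SVP, gas phase; both barriers count from the minimum at the reactant end of the path.

To the electronic barrier is added the change in zero-point energy, the energy that a molecule's vibrations keep even at absolute zero.

A correction of -2.7 kcal/mol leads from this step's barrier of 92.2 kcal/mol in electronic energy to 89.5 kcal/mol with zero-point energy.

Counted over 57 of the class's steps, the correction has a median of -2.8 kcal/mol; the middle four fifths reach from -3.2 kcal/mol to -2.1 kcal/mol; the step told here lies inside that range.

The rule to carry over: electronic barrier less 2.8 kcal/mol gives the barrier with zero-point energy, within 0.7 kcal/mol for at least four in five counted steps.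

What the median correction gives here, 89.4 kcal/mol, misses the computed 89.5 kcal/mol by 0.1 kcal/mol: inside the margin.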